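`CN=[C:2]=[N:8]c1ccccc1Cl.C[C:3](=[O:5])[OH:4]`

To be made are N8-H4 and C2-O5, and to be broken is O4-H4: what stands on each side of the step `CN=[C:2]=[N:8]c1ccccc1Cl.C[C:3](=[O:5])[OH:4]>>C/N=[C:2](/[NH:8]c1ccccc1Cl)[O:5][C:3](C)=[O:4]`, and what does the calculation give for it?

The step drawn here, read from left to right, is an addition of a carboxylic acid to a carbodiimide over a ring of six, giving the O-acylisourea.

The left side holds two molecules. `CN=[C:2]=[N:8]c1ccccc1Cl` is the carbodiimide: its C2 stands between two nitrogens with a double bond to each, N8 and a nitrogen that carries a methyl group. N8 carries a phenyl ring with a chlorine on the ring carbon next to the one bound to N8. `C[C:3](=[O:5])[OH:4]` is the carboxylic acid: C3 carries a methyl group, a double bond to O5 and a single bond to O4, and O4 carries H4. The right side holds one molecule, `C/N=[C:2](/[NH:8]c1ccccc1Cl)[O:5][C:3](C)=[O:4]`, in which the two partners are joined. O5 of the acid is bound to C2 through the new bond C2-O5. O4-H4 is lost, and the former H4 stands on N8 through the new bond N8-H4. N8-C2 drops to a single bond, and N8 has single bonds to C2, the former H4 and its ring carbon. O5-C3 drops to a single bond, and C3-O4 rises to a double bond. The ring of the class runs through H4, O4, C3, O5, C2 and N8. Every atom on both sides is drawn without a formal charge.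

In this class two molecules become one; the two reaction energies told here are taken between the separate, relaxed molecules of the two sides, as the product side's energy less the reactant side's; geometries, harmonic frequencies and energies are all computed at B3LYP-D3(BJ)/def2-SVP in the gas phase; free energies are for ideal gases at 298.15 K, each species at 1 atm. For this step the calculation gives a reaction energy of -19.4 kcal/mol in electronic energy and of -4.2 kcal/mol in free energy: its correction is +15.2 kcal/mol. By itself the entropy term is +13.2 kcal/mol: of two molecules' translation and rotation only one molecule's is left in the product; beside the entropy term stands +2.0 kcal/mol of zero-point energy and thermal enthalpy. Class aside, over 22,021 computed steps in which two molecules become one, none larger than 28 non-hydrogen atoms, the middle one of the corrections is +18.1 kcal/mol; four in five stay between +16.1 kcal/mol and +19.7 kcal/mol; so a step of no known class is estimated by its electronic reaction energy plus 18.1 kcal/mol, with 2.0 kcal/mol as the margin. The margin is too narrow for some kinds of joining, though, whose correction is only about 15 kcal/mol. Counting this class alone, 49 steps give a median correction of +15.1 kcal/mol, four in five between +14.5 kcal/mol and +16.5 kcal/mol; this step lies inside that range. Knowing the class sharpens the estimate: add 15.1 kcal/mol to the electronic reaction energy of a further step to reach the one in free energy, margin 1.4 kcal/mol, as far as that range reaches from the median; it is the correction's spread that the margin measures: how accurate the reaction energy is at this level is another matter. For this step the coarser estimate is -1.3 kcal/mol, the computed value -4.2 kcal/mol: 2.9 kcal/mol away, outside the coarser rule's margin of 2.0 kcal/mol. The class's rule on this step: -19.4 kcal/mol plus 15.1 kcal/mol gives -4.3 kcal/mol, 0.1 kcal/mol from the computed -4.2 kcal/mol, inside the class's margin of 1.4 kcal/mol; the nearer estimate is the class's.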